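`C=[C:2]1C[CH:7]=[C:4](N)[N:3]1O`

Two bonds carry the step as drawn: C2-C7 forms and N3-C2 breaks. The reactant is `C=[C:2]1C[CH:7]=[C:4](N)[N:3]1O`, the product `C=[C:2]1C[CH:7]1/[C:4](N)=[N:3]/O`.

What else has to change around them? In the reactant C7 is doubly bonded to C4, and C4 is singly bonded to N3. In the product C4-C7 drops to a single bond. N3-C4 rises to a double bond. C4 keeps its amino group and N3 keeps its hydroxyl group throughout.

What happens to the rings? The reactant holds a ring of five atoms, made of C2, a methylene carbon, C7, C4 and N3. Once N3 has let go of C2, that ring is open. The link from C2 to C7 closes a ring of three carbons in the product, and C2 still bears its methylene end outside the ring. The carbon C4, with its nitrogen atoms, now hangs on C7 as a side chain.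

Which atoms take part at the saddle point? C2, N3, C4 and C7, and there the reacting atoms form a ring of four atoms.

How are the energies counted? In this account what follows is electronic energy at B3LYP-D3(BJ)/def2-SVP in the gas phase wherever nothing else is named, with each barrier counted from the minimum at the reactant end of the path. The saddle point and the minima on both sides were optimised at that level, and each further level is a single point on those structures.

How high is the barrier at the level of the geometries, and where does the product lie? For the climb the calculation gives a 69.2 kcal/mol barrier in electronic energy above the minimum at the reactant end of the path at B3LYP-D3(BJ)/def2-SVP in the gas phase. Between the two ends it finds an 18.9 kcal/mol reaction energy in electronic energy between the minima at the two ends of the path at B3LYP-D3(BJ)/def2-SVP in the gas phase.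

What does the next level give on the same structures? The computed result is a 70.9 kcal/mol barrier in electronic energy above the minimum at the reactant end of the path at M06-2X/def2-TZVP//B3LYP-D3(BJ)/def2-SVP in the gas phase. For the two ends there is a 15.3 kcal/mol reaction energy in electronic energy between the minima at the two ends of the path at M06-2X/def2-TZVP//B3LYP-D3(BJ)/def2-SVP in the gas phase. As for the shift, set against B3LYP-D3(BJ)/def2-SVP, M06-2X/def2-TZVP//B3LYP-D3(BJ)/def2-SVP raises the barrier, counted from the minimum at the reactant end of the path, by 1.7 kcal/mol, both in electronic energy in the gas phase.

And the third level? Here the saddle point stands at a 70.5 kcal/mol barrier in electronic energy above the minimum at the reactant end of the path at ωB97M-V/def2-TZVP//B3LYP-D3(BJ)/def2-SVP in the gas phase. The ends of the path are separated by a 17.0 kcal/mol reaction energy in electronic energy between the minima at the two ends of the path at ωB97M-V/def2-TZVP//B3LYP-D3(BJ)/def2-SVP in the gas phase. Set against B3LYP-D3(BJ)/def2-SVP, ωB97M-V/def2-TZVP//B3LYP-D3(BJ)/def2-SVP raises the barrier, counted from the minimum at the reactant end of the path, by 1.4 kcal/mol, both in electronic energy in the gas phase.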